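Looking at `C[C:1]1([C-:4]=[NH2+:6])C(=O)N[CH2:7]1>>C[C:1]1=[C:4]([NH2:6])[CH2:7]NC1=O`, which bonds have to be made and broken, and how high is the barrier of this step?

C7-C4 forms, and C7-C1 breaks. The steps of one class all share one pattern of changing bonds between the same elements; in this step a carbon-carbon bond forms, a carbon-carbon bond breaks, a carbon-carbon single bond becomes a double bond and a carbon-nitrogen double bond becomes a single bond; the members are steps that start from one molecule, taken from a public data set and computed anew. Of a structure only the changing bonds, and which of them have an atom in common, decide on membership; 10 non-hydrogen atoms is the largest member's size. Take the reactant, `C[C:1]1([C-:4]=[NH2+:6])[CH2:7]NC1=O`, as drawn. Its four-membered ring runs from C1 to C7, on to a nitrogen bearing one hydrogen, then to a carbonyl carbon and back to C1. C7 is a methylene group. Outside the ring, C1 bears a methyl group and C4. C4 carries a formal negative charge and no hydrogen, and it is doubly bonded to N6, which carries a formal positive charge and two hydrogens. In the same step, C4-N6 drops to a single bond and C4-C1 rises to a double bond. The product, `C[C:1]1=[C:4]([NH2:6])[CH2:7]NC1=O`, has a five-membered ring with no formal charges. The new ring double bond joins C1, which bears the methyl group and the carbonyl carbon, to C4, which bears the amino group of N6 and the methylene group C7.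

Barriers from the minimum at the reactant end of the path, in electronic energy, in the gas phase, on geometries optimised at B3LYP-D3(BJ)/def2-SVP. From B3LYP/def2-SVP to B3LYP-D3(BJ)/def2-SVP this step's barrier goes from 28.8 kcal/mol to 29.1 kcal/mol: by +0.3 kcal/mol. Over 137 steps of the class, computed alike, that change has a median of +0.2 kcal/mol; its middle eight tenths run from -0.4 kcal/mol to +0.6 kcal/mol: this step lies inside that span. The class's median move is small, +0.2 kcal/mol, so it is the allowance that counts; for a next step of this class computed alike, add the class's median to its barrier at B3LYP/def2-SVP and allow 0.6 kcal/mol either way for the barrier at B3LYP-D3(BJ)/def2-SVP: in the class itself that held for eight of ten or more of the steps. Taken as it is, this step's barrier at B3LYP/def2-SVP misses the one at B3LYP-D3(BJ)/def2-SVP by 0.3 kcal/mol; adding the median gives 29.0 kcal/mol and leaves 0.1 kcal/mol: within the allowance. The 137 steps counted include this step.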